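`COC(=O)c1cccc([C:1]#[N+:3][S-:8])c1.Cl[C:5]#[CH:7]`

On C1 of `COC(=O)c1cccc([C:1]#[N+:3][S-:8])c1` sits an aryl ring that carries an ester group in the meta position. C1 is triply bonded to N3, which bears a formal positive charge. N3 is joined to S8, which bears a formal negative charge and has no other substituent. The other molecule, `Cl[C:5]#[CH:7]`, is an alkyne with two different ends: C5 carries the chlorine and C7 carries a hydrogen.

Which bonds have to form? C1 and S8 are the two ends of the three-atom chain, and N3 stands between them and takes part in neither new bond. Each end of the chain must attach to one alkyne carbon, and two orientations are open. On the path with the substituted carbon at sulfur, `COC(=O)c1cccc([C:1]#[N+:3][S-:8])c1.Cl[C:5]#[CH:7]>>COC(=O)c1cccc(-[c:1]2[n:3][s:8][c:5](Cl)[cH:7]2)c1`, C1-C7 and S8-C5 form. On the path with the substituted carbon at carbon, `COC(=O)c1cccc([C:1]#[N+:3][S-:8])c1.Cl[C:5]#[CH:7]>>COC(=O)c1cccc(-[c:1]2[n:3][s:8][cH:7][c:5]2Cl)c1`, C1-C5 and S8-C7 form. On either path the drawn triple bonds C1-N3 and C5-C7 become ring bonds. Each product holds a five-membered ring with sulfur and nitrogen side by side. In `COC(=O)c1cccc(-c2cc(Cl)sn2)c1` the chlorine stands on the ring carbon next to sulfur, and in `COC(=O)c1cccc(-c2nscc2Cl)c1` it stands on the ring carbon next to the one with the aryl group.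

Which orientation should have the lower barrier, judged from the structures alone? The forecaster judged that two lines of thought would point the same way. The forecaster reasoned that chlorine on the carbon meeting C1 would press against the aryl ring. The bare sulfur end would accept the chlorinated carbon readily. The forecaster argued that S8 would carry the largest share of the filled frontier orbital of the chain and that chlorine would concentrate the empty orbital of the alkyne on C5. Orbital overlap should then be best with S8 paired with C5. The forecaster expected that the path with the substituted carbon at sulfur would have the lower barrier.

The level is ωB97M-V/def2-TZVP//B3LYP-D3(BJ)/def2-SVP in the gas phase and the energies are given in electronic energy, unless something else is named; a barrier is counted from the separated molecules. The blind forecast that the substituted carbon at sulfur path would have the lower barrier does not hold: the barrier in electronic energy above the separated molecules at ωB97M-V/def2-TZVP//B3LYP-D3(BJ)/def2-SVP in the gas phase on the substituted carbon at carbon path, 12.0 kcal/mol, and that on the substituted carbon at sulfur path, 12.1 kcal/mol, are about the same.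

How wide is the gap between the two barriers? The barrier in electronic energy above the separated molecules at ωB97M-V/def2-TZVP//B3LYP-D3(BJ)/def2-SVP in the gas phase of the substituted carbon at sulfur path and that of the substituted carbon at carbon path lie 0.1 kcal/mol apart, which counts as about the same. The substituted carbon at carbon path and the substituted carbon at sulfur path lie too close to name a winner.

Where on the way to the ring do the two saddle points stand? The bond orders are of Wiberg's kind, in the IAO basis and the charges are IAO charges, at B3LYP-D3(BJ)/def2-SVP. The transition state is early in both paths.

Two new bonds grow on each path, and the next question is whether one of them runs in front of its partner. C1-C7 and S8-C5 are about equally far along at the transition state of the substituted carbon at sulfur path, and at the transition state of the substituted carbon at carbon path, S8-C7 and C1-C5 are about equally far along. Set side by side, the two paths are about the same in the mean share of their change in bond order that the two forming bonds have made, the charge on C1, the charge on S8 and the synchronicity, all at the transition state.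

That leaves the two alkyne carbons, the atoms that swap their places between the two orientations. C5 holds the chlorine on both paths, while C7 holds the hydrogen. The calculation places a charge of -0.10 e on C5 at the transition state of the substituted carbon at sulfur path, next to a charge of -0.27 e on C7. The other orientation has a charge of -0.16 e on C5 at the transition state of the substituted carbon at carbon path, beside a charge of -0.21 e on C7.

What lies at the far end of each path? The two products differ only in the place of the chlorine on the ring. The reaction energy in electronic energy between the separate, relaxed molecules of the two sides at ωB97M-V/def2-TZVP//B3LYP-D3(BJ)/def2-SVP in the gas phase on the substituted carbon at carbon path, -91.3 kcal/mol, and that on the substituted carbon at sulfur path, -91.7 kcal/mol, are about the same.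

One more question remains: what does the level used for the geometries say about the two barriers? The barrier in electronic energy above the separated molecules at B3LYP-D3(BJ)/def2-SVP in the gas phase on the substituted carbon at carbon path, 8.2 kcal/mol, and that on the substituted carbon at sulfur path, 8.3 kcal/mol, are about the same.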